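What barrier does this step have in two calculations on one set of geometries, where does the difference between them stand among steps of the same class, and what allowance does that give for a next step of the class?

In `O=[C:7]=[CH2:9].c1coc([C:4]#[CH:5])c1>>O=[C:7]1[CH2:9][CH:5]=[C:4]1c1ccco1`, the alkyne carbon C4 bears a furan ring, joined through the ring carbon next to the ring oxygen, and the alkyne carbon C5 bears one hydrogen; in the ketene, C7 bears the oxygen through a carbon-oxygen double bond and C9 bears two hydrogens.

The step drawn here, read from left to right, is a [2+2] cycloaddition of a ketene with an alkyne to a cyclobutenone.

The ketene `[CH2:9]=[C:7]=O` is a chain of three heavy atoms, with C7 between the oxygen and C9 and a double bond on each side of C7. The alkyne `[CH:5]#[C:4]c1ccco1` is terminal: C5 is the end of the chain, and C4 links the triple bond C4-C5 to the furan ring. That ring has five members, one of them oxygen, and none of its atoms is among the labelled ones.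

Two bonds form between the molecules. C9-C5 forms between the methylene end of the ketene and the hydrogen-bearing end of the alkyne. C7-C4 forms between the oxygen-bearing carbon of the ketene and the alkyne carbon that bears the furan ring. Two bonds within the molecules change their order as drawn: C9-C7 drops to a single bond, and C4-C5 drops to a double bond. No bond breaks.

The product `O=[C:7]1[CH2:9][CH:5]=[C:4]1c1ccco1` has a new four-membered carbocycle of C7, C9, C5 and C4, in which C7 is a ring carbonyl carbon, C9 a ring methylene, C5 a ring carbon with one hydrogen, and C4 the ring carbon with the furan ring.

Electronic energies in the gas phase, barriers from the separated molecules; both levels on geometries from B3LYP-D3(BJ)/def2-SVP. From B3LYP-D3(BJ)/def2-SVP to B3LYP-D3(BJ)/def2-TZVP this step's barrier goes from 25.2 kcal/mol to 27.8 kcal/mol: by +2.6 kcal/mol. For that change the class's median is +2.9 kcal/mol over 65 steps computed alike; eight of ten lie between +2.1 kcal/mol and +3.7 kcal/mol; this step lies inside that span. Add the class's median to a barrier at B3LYP-D3(BJ)/def2-SVP: in eight of ten or more of these steps the sum lay within 0.8 kcal/mol of the barrier at B3LYP-D3(BJ)/def2-TZVP; on a next step of the class allow for as much. For this step too the sum came within the allowance: 28.1 kcal/mol, 0.3 kcal/mol from its barrier at B3LYP-D3(BJ)/def2-TZVP; with nothing added the two barriers lie 2.6 kcal/mol apart; this step is itself among the 65 steps counted.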